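What exactly am I quoting when I give "the barrier" for moving the silyl group around this ring?

Begin with the bonds that have to be made and broken, which you can read from the drawn step, `CO[C:2]1=[CH:3][CH:9]=[CH:5][C@H:7]1[SiH3:1]>>CO[C:2]1=[CH:7][C@H:5]([SiH3:1])[CH:9]=[CH:3]1`: Si1-C5 forms and Si1-C7 breaks. The rest of the change lies in the ring. C7-C2 and C9-C3 each rise to a double bond, while C5-C9 and C3-C2 each drop to a single bond. The ring in the drawn reactant has five atoms. The silyl group stands on C7, and C7 is bonded to C5, so the group travels to a neighbouring ring atom. The methoxy group stays on C2 throughout.

The step drawn here, read from left to right, is a [1,5]-sigmatropic shift of a silyl group around a cyclopentadiene ring.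

Now we can ask the open questions. How high is the saddle point between these two minima? Does that figure change when the energy comes from another method? And where does the step end?

One saddle point can carry several correct numbers, so we have to say how we count. Here is our convention: unless something else is named, an energy here is an electronic energy at ωB97M-V/def2-TZVP on geometries from B3LYP-D3(BJ)/def2-SVP in the gas phase, and a barrier is counted from the reactant at its lowest located minimum. For the silyl shift, the calculation finds a barrier of 15.5 kcal/mol in electronic energy above the reactant at its lowest located minimum at ωB97M-V/def2-TZVP//B3LYP-D3(BJ)/def2-SVP in the gas phase.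

Next, keep the structures as they are and change the method used for the energy. On the geometries optimised at B3LYP-D3(BJ)/def2-SVP, the saddle point's and those of the minima on both sides, the barrier in electronic energy above the reactant at its lowest located minimum in the gas phase comes to 17.0 kcal/mol at B3LYP-D3(BJ)/def2-SVP, 16.7 kcal/mol at B3LYP/6-31G(d), 15.6 kcal/mol at M06-2X/6-311+G(d,p), 14.3 kcal/mol at PBE0-D3(BJ)/def2-SVP and 15.5 kcal/mol at ωB97M-V/def2-TZVP.

Each of these figures can also be set against the method that supplied the geometries. Take the three comparisons one at a time.

In electronic energy in the gas phase, the change from B3LYP-D3(BJ)/def2-SVP to B3LYP/6-31G(d)//B3LYP-D3(BJ)/def2-SVP moves the barrier, counted from the reactant at its lowest located minimum, by 0.3 kcal/mol, which counts as about the same.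

In electronic energy in the gas phase, the change from B3LYP-D3(BJ)/def2-SVP to M06-2X/6-311+G(d,p)//B3LYP-D3(BJ)/def2-SVP lowers the barrier, counted from the reactant at its lowest located minimum, by 1.4 kcal/mol.

In electronic energy in the gas phase, the change from B3LYP-D3(BJ)/def2-SVP to PBE0-D3(BJ)/def2-SVP//B3LYP-D3(BJ)/def2-SVP lowers the barrier, counted from the reactant at its lowest located minimum, by 2.6 kcal/mol.

That leaves the end of the path, the product `CO[C:2]1=[CH:7][C@H:5]([SiH3:1])[CH:9]=[CH:3]1`, with the silyl group on C5 and the methoxy group still on C2.

The step has a reaction energy in electronic energy between the minima at the two ends of the path at B3LYP-D3(BJ)/def2-SVP in the gas phase that comes to 2.9 kcal/mol.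

The step also has a reaction energy in electronic energy between the minima at the two ends of the path at ωB97M-V/def2-TZVP//B3LYP-D3(BJ)/def2-SVP in the gas phase that comes to 2.8 kcal/mol.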